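On the board stands `CCC(=O)/[CH:3]=[S+:5]/[O-:4].COC(=O)[C:6]#[C:9]C(F)(F)F>>CCC(=O)[C@@H:3]1[S:5][O:4][C:9](C(F)(F)F)=[C:6]1C(=O)OC`, and the bonds we have to make are C3-C6 and O4-C9. No bond breaks outright as drawn. C3-S5 drops to a single bond, and C6-C9 drops to a double bond. The product as drawn holds a ring of five atoms: C3, S5, O4, C9 and C6. As drawn, from left to right, this step is a 1,3-dipolar cycloaddition of a sulfine (a thiocarbonyl oxide) to an alkyne. This sulfine has two forms, and this step starts from the one with the larger group on carbon across from the oxygen; its barrier and reaction energy count from that form alone. Partner A is `CCC(=O)/[CH:3]=[S+:5]/[O-:4]`, which bears C3, O4 and S5, and partner B is `COC(=O)[C:6]#[C:9]C(F)(F)F`, which bears C6 and C9.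

Now let us look at what surrounds the reacting atoms. C3 carries a hydrogen and the propanoyl group. C6 carries the ester group, and C9 carries the trifluoromethyl group. The new carbon-carbon bond therefore joins the carbon bearing the propanoyl group to the carbon bearing the ester group, while the oxygen goes to the carbon with the trifluoromethyl group. How close do these atoms stand at the saddle point, and how much of each bond is there?

The optimised saddle point shows C3-C6 at 2.42 Å and O4-C9 at 1.91 Å at the transition state. For a yardstick, we take C3-C6 at 1.51 Å at the product end of the path and O4-C9 at 1.34 Å. To count bonding directly, we need a definition: charges are IAO charges and bond orders are Wiberg bond orders in the IAO basis, at B3LYP-D3(BJ)/def2-SVP. C3-C6 has made 24% of its change in bond order at the transition state, and O4-C9 has made 36% of its change in bond order. On average the two forming bonds stand at 30% of their change in bond order. The drawn double bond and triple bond stand as C3-S5 with a bond order of 1.40 and C6-C9 with a bond order of 2.34. Where does this structure lie between the two ends of the step? The transition state is early.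

Which partner gives electrons on the way there? In the calculation, partner A has given up 0.08 e of charge at the transition state, and partner B has taken up 0.08 e of charge at the transition state.

Next come the energies. What follows is electronic energy at ωB97M-V/def2-TZVP on geometries from B3LYP-D3(BJ)/def2-SVP in the gas phase, with each barrier counted from the complex of the two partners, wherever nothing else is named. What does it cost to bend each partner into its saddle-point shape? The electronic distortion energy of partner A at B3LYP-D3(BJ)/def2-SVP in the gas phase, 9.7 kcal/mol, and that of partner B, 10.5 kcal/mol, are about the same. Once distorted, the partners meet with an electronic interaction energy of -16.1 kcal/mol between the two distorted partners at the transition state at B3LYP-D3(BJ)/def2-SVP in the gas phase.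

How high is the climb from the complex? The calculation arrives at a barrier of 22.7 kcal/mol above the complex of the two partners, in electronic energy at ωB97M-V/def2-TZVP//B3LYP-D3(BJ)/def2-SVP in the gas phase.

And where does the step end? Once the ring has closed, the path comes to a reaction energy that comes to -52.3 kcal/mol between the minima at the two ends of the path, in electronic energy at ωB97M-V/def2-TZVP//B3LYP-D3(BJ)/def2-SVP in the gas phase.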